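Let us put the step on the board: `c1([cH:5][cH:4][c:1](cc1)OC[C@]1(Cn2c(nc([N+](=O)[O-])c2)O1)C)S(N1CCOCC1)(=O)=O.[CH3:7]>>c12O[C@](Cn1cc([N+](=O)[O-])n2)(CO[C:1]1C=CC(=[CH:5][C@@H:4]1[CH3:7])S(=O)(N1CCOCC1)=O)C`. Seeing these structures, the forecaster thought that this step should give up the aromatic character of the ring, and that the new carbon-carbon sigma bond and the delocalised unpaired electron should repay that cost only in part. The drawing shows an attack of a small carbon radical at a carbon of a six-membered aromatic ring. On the board, C7 of the methyl radical bonds to ring carbon C4, and C4 is bonded to C1, the carbon that bears the ether oxygen. In the product C4-C7 is the new bond, and C1-C4 and C4-C5 each drop to a single bond.

The forecaster reasoned that the barrier should be clearly positive, as for a methyl radical adding to plain benzene. It reasoned that attack at C4 should place spin density on C1, C5 and the ring carbon para to C4. The forecaster argued that the alkoxy oxygen on C1 should stabilise the developing radical directly through its lone pair. The forecaster judged that the sulfonyl group should sit on a node of the spin distribution, and that its electron withdrawal should slightly lower the acceptor orbitals of the ring. The forecaster reasoned that the methyl radical should be weakly nucleophilic, so that this withdrawal should help a little. The forecaster expected dispersion attraction from the large substrate to pull the saddle point down a bit further. The forecaster concluded that these effects should bring the barrier slightly under that of plain benzene.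

For the geometry, the forecaster expected a moderately exothermic addition with a fairly low barrier, and it inferred that the transition state should be early. It reasoned that the forming bond should remain long, with C4 only beginning to pyramidalise.

Now we turn to the calculation. Behind energies and structures stands OrbMol v2 (a neural network potential). As we come to the energies, the measure is gas-phase electronic energy, from the isolated molecules. The calculation assigns this addition a barrier that comes to 9.0 kcal/mol. The blind forecast of 7.5 kcal/mol for the barrier lies 1.5 kcal/mol under the calculated value. Across the whole step we note a reaction energy that comes to -15.2 kcal/mol between the isolated, relaxed molecules of the two sides. At this level, the opening guess that the loss of aromatic character would be repaid only in part does not hold, though the later guess of an exothermic addition does. The path started from a single initial conformer.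

Next we look at the ring around C4. The reactant has C1-C4 measuring 1.39 Å at the path's reactant end and C4-C5 measuring 1.39 Å at the path's start. The saddle point has C1-C4 measuring 1.42 Å in the transition state and C4-C5 measuring 1.42 Å at the saddle point. The product has C1-C4 measuring 1.50 Å at the path's product end and C4-C5 measuring 1.50 Å at the end of the path.

That leaves the bond that forms. The product carries C4-C7 at 1.55 Å at the product end of the path. The saddle point has C4-C7 measuring 2.16 Å at the transition state. The forecast of 2.30 Å for C4-C7 is 0.14 Å longer than the calculated value. The potential stands in for ωB97M-V with def2-TZVPD. The energy of the separated reactants was raised by four tenths of a kcal/mol, a shift fitted to DFT on like steps.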